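`C[C:3]#[N+:2][S-:7].CC[CH:8]=[C:5](C)C`

Note to self, groups first. A methyl group sits on C3 of the nitrile sulfide `C[C:3]#[N+:2][S-:7]`, and in the alkene `CC[CH:8]=[C:5](C)C` C5 carries two methyl groups while C8 carries an ethyl group and one hydrogen. The product side is the single molecule `CC[C@@H:8]1[S:7][N:2]=[C:3](C)[C:5]1(C)C`. As drawn, from left to right, this step is a 1,3-dipolar cycloaddition of a nitrile sulfide to an alkene. In the nitrile sulfide, C3 is triple-bonded to N2, N2 bears the formal positive charge, and S7 at the end of the chain bears the formal negative charge. C5 and C8 are the two carbons of the alkene double bond. The product has no formal charges. It contains a five-membered ring with one sulfur, one nitrogen and three carbons. Around that ring the atoms read S7, N2, C3, C5, C8. Two bonds form: C3-C5 joins the nitrile carbon to the carbon with the two methyl groups, and S7-C8 joins the terminal sulfur to the carbon with the ethyl group. No bond is lost outright. C3-N2 drops to a double bond, and C5-C8 drops to a single bond. C8 is drawn with a defined configuration, and it is the one stereocentre of the product. The comparison is of electronic energies in the gas phase; reaction energies are differences between the separate, relaxed molecules of the two sides; the geometries come from B3LYP-D3(BJ)/def2-SVP and stay the same at both levels. From B3LYP/def2-SVP to B3LYP-D3(BJ)/def2-SVP this step's reaction energy goes from -30.8 kcal/mol to -42.0 kcal/mol; the shift is -11.2 kcal/mol. Over 792 counted steps of this class, the shift has a median of -10.1 kcal/mol, eight of ten from -11.9 kcal/mol to -8.1 kcal/mol; this step, one of those counted, lies inside that span. As to a further step of the class, take 10.1 kcal/mol off its reaction energy at B3LYP/def2-SVP to estimate the one at B3LYP-D3(BJ)/def2-SVP, allowing 2.0 kcal/mol, as far as that span reaches from the median; what the margin covers is the shift's spread among the counted steps, not the error of either level. For this step the rule yields -30.8 kcal/mol less 10.1 kcal/mol, that is -40.9 kcal/mol, where B3LYP-D3(BJ)/def2-SVP gives -42.0 kcal/mol; the two values lie 1.1 kcal/mol apart, inside the margin. With the geometries unchanged, a better level, ωB97M-V/def2-TZVP, gives this step a reaction energy of -49.9 kcal/mol.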